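What can be read off the drawings before any number is known? Partner A is `[H]/[N:1]=[NH+:8]/[CH-:5]O`, which bears N1, C5 and N8, and partner B is `[CH:4]#[C:6]N`, which bears C4 and C6. In partner A a hydroxyl group sits on C5, which is drawn with a negative formal charge; its neighbour N8 is drawn positive and carries a hydrogen, and N1 closes the three-atom chain. In partner B an amino group sits on C6, while C4 carries only a hydrogen. The whole change is `[H]/[N:1]=[NH+:8]/[CH-:5]O.N[C:6]#[CH:4]>>N[C:6]1=[CH:4][CH:5](O)[NH:8][NH:1]1`. C5-C4 forms and N1-C6 forms, so a five-membered ring results, and the triple bond C6-C4 drops to a double bond, while the double bond N1-N8 drops to a single bond.

Which of the new bonds should be further along at the saddle point? The forecaster reasoned that the amino group pushes electron density onto C4 and that the empty orbital of partner A is concentrated on C5. It therefore expected C5 and C4 to approach most closely, with the link from N1 to C6 expected to stay clearly longer. The forecaster thought that this pairing should react with a barrier below what ordinary alkyne partners need.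

What has to be known now is the geometry. The optimised saddle point, a ring of five reacting atoms, has C5-C4 at 2.36 Å and N1-C6 at 2.30 Å at the transition state. On the carbon-carbon distance, the forecast of 2.15 Å for C5-C4 came out 0.21 Å too short. The forecast of 2.55 Å for N1-C6 came out 0.25 Å too long.

A distance alone says nothing on how far a bond has come, and a scale is needed: bond orders are Wiberg bond orders in the IAO basis and charges are IAO charges, at B3LYP-D3(BJ)/def2-SVP. On that scale the bond order of C5-C4 at the transition state, 0.22, and that of N1-C6, 0.24, are about the same. Set against the product values, C5-C4 has covered 21% of the way to its product bond order at the transition state, and N1-C6 has covered 21% of the way to its product bond order. As to which bond is further, the blind forecast that C5-C4 would be further along than N1-C6 at the transition state does not hold: N1-C6 and C5-C4 are about equally far along at the transition state. Does the rest of the path separate them? Along the path C5-C4 and N1-C6 change together, and the path has a single stage.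

Which partner gives electrons? In the calculation partner A has given up 0.10 e of charge at the transition state.

How high is the climb? A convention comes in at this point: unless something else is named, an energy here is an electronic energy at ωB97M-V/def2-TZVP on geometries from B3LYP-D3(BJ)/def2-SVP in the gas phase, and a barrier is counted from the separated molecules. The calculation finds a barrier in electronic energy above the separated molecules at ωB97M-V/def2-TZVP//B3LYP-D3(BJ)/def2-SVP in the gas phase that comes to 1.3 kcal/mol. What does bending each partner cost? At the level of the geometry, the 6.4 kcal/mol of electronic energy to distort partner A, the 6.3 kcal/mol of electronic energy to distort partner B and the electronic interaction energy of -14.4 kcal/mol between them add up to the barrier of -1.7 kcal/mol in electronic energy above the separated molecules at B3LYP-D3(BJ)/def2-SVP in the gas phase. For the height itself, the blind forecast of 12.0 kcal/mol for the barrier in electronic energy above the separated molecules at ωB97M-V/def2-TZVP//B3LYP-D3(BJ)/def2-SVP in the gas phase came out 10.7 kcal/mol too high.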